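In `O=[C:9]=[CH:1]Cl`, the central carbon C9 carries a doubly bound oxygen and is double-bonded to C1, and C1 bears the chlorine and a hydrogen. In `COCC[CH:7]=[O:4]`, the carbonyl carbon C7 carries a hydrogen and a chain of two methylene groups ending in a methoxy group, and C7 is double-bonded to O4. The product `COCC[C@H:7]1[O:4][C:9](=O)[C@@H:1]1Cl` has a four-membered ring. Reading the two sides against each other, C1-C7 forms and C9-O4 forms. C1-C9 drops to a single bond, and C7-O4 drops to a single bond. The chlorine stays on C1, and the methoxy chain stays on C7.

The saddle point of this step and the minima on both sides were optimised at B3LYP-D3(BJ)/def2-SVP. Every other level is a single point on those geometries. How high is the saddle point, and how far does that number differ from one level to another? What follows is electronic energy at B3LYP-D3(BJ)/def2-SVP in the gas phase wherever nothing else is named, with each barrier counted from the separated molecules.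

The shifts come before the barriers. Two single points keep the functional of the optimisation and exchange only the basis set. For the first of them, set against B3LYP-D3(BJ)/def2-SVP, B3LYP-D3(BJ)/6-31G(d)//B3LYP-D3(BJ)/def2-SVP moves the barrier, counted from the separated molecules, by 0.8 kcal/mol, which counts as about the same, both in electronic energy in the gas phase. For the second, set against B3LYP-D3(BJ)/def2-SVP, B3LYP-D3(BJ)/def2-TZVP//B3LYP-D3(BJ)/def2-SVP raises the barrier, counted from the separated molecules, by 3.6 kcal/mol, both in electronic energy in the gas phase. Two further single points exchange the functional as well, and they use the basis set of the second. In the first of this pair, set against B3LYP-D3(BJ)/def2-SVP, M06-2X/def2-TZVP//B3LYP-D3(BJ)/def2-SVP raises the barrier, counted from the separated molecules, by 6.9 kcal/mol, both in electronic energy in the gas phase. In the other, set against B3LYP-D3(BJ)/def2-SVP, ωB97X-D/def2-TZVP//B3LYP-D3(BJ)/def2-SVP raises the barrier, counted from the separated molecules, by 7.2 kcal/mol, both in electronic energy in the gas phase.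

The barriers themselves now stand in the same order of levels. On the geometries optimised at B3LYP-D3(BJ)/def2-SVP, the saddle point's and those of the minima on both sides, the barrier in electronic energy above the separated molecules in the gas phase comes to 9.2 kcal/mol at B3LYP-D3(BJ)/def2-SVP, 8.4 kcal/mol at B3LYP-D3(BJ)/6-31G(d), 12.8 kcal/mol at B3LYP-D3(BJ)/def2-TZVP, 16.1 kcal/mol at M06-2X/def2-TZVP and 16.5 kcal/mol at ωB97X-D/def2-TZVP.

What energy separates the two sides of the step, the reactants `O=C=CCl` and `COCCC=O` on one side and the product on the other? The level of the optimisation assigns the step a -40.3 kcal/mol reaction energy in electronic energy between the separate, relaxed molecules of the two sides at B3LYP-D3(BJ)/def2-SVP in the gas phase. The calculation with the first exchanged basis set yields a -41.3 kcal/mol reaction energy in electronic energy between the separate, relaxed molecules of the two sides at B3LYP-D3(BJ)/6-31G(d)//B3LYP-D3(BJ)/def2-SVP in the gas phase. With the second exchanged basis set, the step carries a -33.4 kcal/mol reaction energy in electronic energy between the separate, relaxed molecules of the two sides at B3LYP-D3(BJ)/def2-TZVP//B3LYP-D3(BJ)/def2-SVP in the gas phase. The first of the two exchanged functionals brings a -38.4 kcal/mol reaction energy in electronic energy between the separate, relaxed molecules of the two sides at M06-2X/def2-TZVP//B3LYP-D3(BJ)/def2-SVP in the gas phase. The remaining single point closes the series with a -38.4 kcal/mol reaction energy in electronic energy between the separate, relaxed molecules of the two sides at ωB97X-D/def2-TZVP//B3LYP-D3(BJ)/def2-SVP in the gas phase.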